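`O=[S@@:9]1[O:6][CH2:2][CH:4]=[CH:3][C@H:5]1C1CC1`

As drawn, a cyclopropyl group and a hydrogen sit on C5, right next to S9, and S9 carries a doubly bonded oxygen besides its ring oxygen O6: `O=[S@@:9]1[O:6][CH2:2][CH:4]=[CH:3][C@H:5]1C1CC1>>O=[S:9]=[O:6].C1CC1/[CH:5]=[CH:3]\[CH:4]=[CH2:2]`. The step drawn here, read from left to right, is a retro-hetero-Diels-Alder loss of sulfur dioxide from a sultine to a diene. The sultine on the left is a six-membered ring running S9, O6, C2, C4, C3, C5 and back to S9. C2 is a methylene carbon bonded to O6, and C4 and C3 are the two alkene carbons, each with one hydrogen. S9 and C5 are both drawn as stereocentres with a set configuration. The right side holds two separate molecules. One is sulfur dioxide, S9 with its two oxygens. The other is the open-chain diene, whose carbon chain runs C5, C3, C4, C2, with the cyclopropyl group on the C5 end and a methylene end at C2. C5-S9 breaks and C2-O6 breaks, and no new bond joins two atoms that were apart on the left. C5-C3 rises to a double bond, C4-C2 rises to a double bond, O6-S9 rises to a double bond, and C3-C4 drops to a single bond. The C5-C3 double bond is drawn cis, with the cyclopropyl group and the vinyl unit of C4 and C2 on the same side. The energies are electronic, in the gas phase; only the level of the energy changes: the geometries are those of B3LYP-D3(BJ)/def2-SVP; reaction energies are differences between the separate, relaxed molecules of the two sides. The reaction energy of this step is 10.5 kcal/mol at M06-2X/def2-TZVP, 8.6 kcal/mol at ωB97M-V/def2-TZVP: a shift of -1.9 kcal/mol. In this class, with 326 steps counted, the same change of level shifts the reaction energy by -2.0 kcal/mol in the median, by -2.5 kcal/mol to -1.1 kcal/mol in eight of ten; this step is among those counted and lies inside that span. As to a further step of the class, the reaction energy at ωB97M-V/def2-TZVP is estimated as the one at M06-2X/def2-TZVP less 2.0 kcal/mol, with a margin of 0.9 kcal/mol (how far the span above reaches from its median); what the margin covers is the shift's spread among the counted steps, not the error of either level. For this step the rule yields 10.5 kcal/mol less 2.0 kcal/mol, that is 8.5 kcal/mol; at ωB97M-V/def2-TZVP the calculation gives 8.6 kcal/mol; 0.1 kcal/mol apart, inside the margin.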